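Question: how does `C[C@@H](O)CC=O` break up into `C=CC` and `O=CO` in one step, where on the path does the transition state lie, and how high is the barrier?

Start with the structure as drawn, `C[C@@H:1]([OH:3])[CH2:6][CH:5]=O`. C1 carries a methyl group, a hydrogen, the hydroxyl oxygen O3 and the methylene carbon C6. C6 is joined to C5, the carbon of the aldehyde group, which bears its own doubly bonded oxygen and a hydrogen. O3 keeps its hydrogen on both sides of the equation. To reach the products, O3-C5 forms, C6-C5 breaks and C1-O3 breaks. C1-C6 rises to a double bond, which gives the alkene. The reacting atoms C1, O3, C5 and C6 form a ring of four atoms at the transition state.

What would one expect from these structures alone? The forecaster reasoned that a four-membered cyclic arrangement offers poor orbital overlap, so the barrier should be high. It reasoned that attack of the hydroxyl oxygen on an electrophilic carbonyl carbon would ease the climb somewhat. The forecaster thought that C1-O3 would loosen along with the attack of O3 on C5, since the methyl group on C1 should support positive character there. It thought that C6-C5 would let go only afterwards, since that cleavage should be paid for by the developing double bond. The forecaster therefore expected C1-O3 to change before C6-C5. The forecaster judged that the saddle point should be central. Because it pictured the cleavages as staggered, it expected a path in two stages through a single transition state.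

Now follow the computed path from the reactant end. Two conventions apply throughout: barriers are counted from the minimum at the reactant end of the path; unless something else is named they are given in electronic energy, in the gas phase, at B3LYP-D3(BJ)/def2-SVP, and the bond orders are of Wiberg's kind, in the IAO basis.

The place to look at the start of the stretch is the gap between the hydroxyl oxygen and the aldehyde carbon, set against the two bonds that are to be given up: at 1% of the stretch of the path in which the bonds change the electronic energy at B3LYP-D3(BJ)/def2-SVP in the gas phase is 10.7 kcal/mol above the minimum at the reactant end of the path, with O3-C5 at 2.14 Å (bond order 0.10), C6-C5 at 1.54 Å (0.96), C1-O3 at 1.45 Å (0.93).

Next comes the question of where the top of the path is. In the calculation, the transition state lies at 58% of the stretch of the path in which the bonds change. On that position, the blind forecast that the transition state would be central holds: judged by how far the bond changes have come, the transition state is central.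

How high is the top? The path's own level gives a barrier of 56.1 kcal/mol in electronic energy above the minimum at the reactant end of the path at B3LYP-D3(BJ)/def2-SVP in the gas phase. A single-point refinement on the same geometry yields a barrier of 59.4 kcal/mol in electronic energy above the minimum at the reactant end of the path at ωB97M-V/def2-TZVP//B3LYP-D3(BJ)/def2-SVP in the gas phase. The blind forecast of 58.0 kcal/mol for the barrier in electronic energy above the minimum at the reactant end of the path at B3LYP-D3(BJ)/def2-SVP in the gas phase came out 1.9 kcal/mol too high, which counts as a hit.

Then the sequence of the bond changes. For the two bonds to oxygen, along the path O3-C5 and C1-O3 change together. As for the carbon-carbon bond, C1-O3 is further along than C6-C5 at the transition state. Regarding the sequence of the two cleavages, the blind forecast that C1-O3 would change before C6-C5 along the path has the numbers leaning for it: they put C1-O3 ahead, though not by enough on every measure for a firm call. The shape of the path: the forecast that the path would run in two stages does not hold: the path runs in one stage.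

What remains is to look at the product end, where the two fragments stand apart and the oxygen belongs to the acid: at 97% of the stretch of the path in which the bonds change the electronic energy at B3LYP-D3(BJ)/def2-SVP in the gas phase is 24.9 kcal/mol above the minimum at the reactant end of the path, with O3-C5 at 1.37 Å (bond order 1.03), C6-C5 at 2.25 Å (0.09), C1-O3 at 2.33 Å (0.02).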